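`C[N:9]([SiH3:7])[C:8](c1cccc(Cl)c1)=[O:3]>>C/[N:9]=[C:8](\c1cccc(Cl)c1)[O:3][SiH3:7]`

`C[N:9]([SiH3:7])[CH:8]=[O:3]>>C/[N:9]=[CH:8]/[O:3][SiH3:7]`

The two reactions drawn here belong to one class: read from left to right, each is a 1,3-shift of a silyl group from nitrogen to oxygen.

Common to both reactions is the reacting unit: a nitrogen, N9, bears a methyl group and a silyl group with its silicon atom Si7, and it is bonded to the carbonyl carbon C8, whose double bond runs to O3. Each reactant is thus an amide with silicon on its nitrogen. The Si7-O3 bond forms and the Si7-N9 bond breaks in the same step, so the silyl group ends up on oxygen. N9-C8 rises to a double bond and C8-O3 drops to a single bond. The one group that is changed sits on C8: in the 3-chlorophenyl member this atom carries a benzene ring with a chlorine atom meta to C8, and in the hydrogen member it carries a hydrogen atom. C8 stands between O3 and N9, so the changed group is next to the two atoms that Si7 joins and leaves, and its own bond to C8 neither forms nor breaks. The products are silyl imidates, one for each member, with C8 still bearing the changed group.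

All barriers here are electronic energies from one level, B3LYP-D3(BJ)/def2-SVP; no structure is optimised anew in the solvent model: the geometries are the gas-phase ones; which barrier is the lower is said only for gaps over 1.0 kcal/mol; a barrier means, for both members, the height above the reactant at its lowest located minimum. For the 3-chlorophenyl member the barrier in the gas phase is 11.9 kcal/mol, for the hydrogen member it is 16.5 kcal/mol; between the two lies a gap of 4.6 kcal/mol, the 3-chlorophenyl member being the lower. The 3-chlorophenyl member comes to a barrier of 12.4 kcal/mol in a conductor-like polarizable continuum model of acetonitrile, the hydrogen member to one of 16.8 kcal/mol; between the two lies a gap of 4.4 kcal/mol, the 3-chlorophenyl member being the lower. The barriers move by +0.5 kcal/mol for the 3-chlorophenyl member and by +0.3 kcal/mol for the hydrogen member between the gas phase and the conductor-like model of acetonitrile; taken as the hydrogen member's barrier less the 3-chlorophenyl member's, the gap is +4.6 kcal/mol in the gas phase and +4.4 kcal/mol in the conductor-like model of acetonitrile, a move of 0.2 kcal/mol. For the 244 pairs counted in this class, which 171 reactions make up, a barrier's move has a median size of 0.8 kcal/mol, a gap's move one of 0.2 kcal/mol, and eight of ten gaps move by no more than 0.5 kcal/mol; among the 162 pairs with a called gap in the gas phase the order is the same in the conductor-like model of acetonitrile for 152, the other way round for none and too close to call for 10; the count holds this pair too. As for a further pair of this class, the gap in the conductor-like model of acetonitrile is estimated as the gap in the gas phase, plus or minus 0.5 kcal/mol in eight cases of ten; a single barrier is another matter: its median move, 0.8 kcal/mol, is at least twice the gap's, 0.2 kcal/mol; these numbers leave aside how near the continuum model comes to the truth. This pair's gap moves by 0.2 kcal/mol, within the 0.5 kcal/mol that eight of ten keep; the 3-chlorophenyl member has the lower barrier in the gas phase and in the conductor-like model of acetonitrile alike: the order holds.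

How often such an estimate holds was counted on some computed cases of the class; for further cases it may hold less often.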